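On seeing the two structures, the forecaster thought of a cycloaddition in which the five-membered oxygen ring supplies four carbons and the alkene supplies two. Before that reasoning is retold, the names need fixing: partner A is `Br[c:8]1[cH:4][cH:9]o[cH:1]1`, which bears C1, C4, C8 and C9, and partner B is `CO/[CH:6]=[CH:2]/C=O`, which bears C2 and C6. As drawn, the whole change is `Br[c:8]1[cH:4][cH:9]o[cH:1]1.CO/[CH:6]=[CH:2]/C=O>>CO[C@H:6]1[C@@H:9]2O[C@@H:1]([C:8](Br)=[CH:4]2)[C@@H:2]1C=O`. The bonds C9-C6 and C1-C2 are new bonds of the product, and the reacting atoms form a ring of six atoms at an exo transition state, with the aldehyde carbonyl group s-cis to the C2-C6 double bond.

The forecaster reasoned that the ring would be a reluctant diene, since it must give up the stabilisation of its cyclic conjugation. It reasoned further that the methoxy group on the alkene should damp the pull of the aldehyde group, so that the alkene would be a weakened reaction partner. The bromine was thought to deactivate the ring slightly. From these points the forecaster expected a fairly high barrier for a cycloaddition of this type. On the geometry, the forecaster argued that electron density should flow from the ring toward the methoxy-bearing carbon most readily, so that the contact there would be the tighter of the two. The other contact was expected to be the longer one. The forecaster also reasoned that the ring would have to lose its stabilisation before the new bonds are well formed, so that the transition state should lie around the midpoint of the reaction coordinate.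

The geometry of the saddle point comes first. The optimised structure has C9-C6 at 1.91 Å at the transition state; for this contact, the forecast of 2.15 Å for C9-C6 came out 0.24 Å too long. The second contact appears as C1-C2 at 2.27 Å, and the forecast of 2.42 Å for C1-C2 came out 0.15 Å too long, which counts as a hit. For reference, the path ends with C9-C6 at 1.57 Å at the product end of the path and C1-C2 at 1.58 Å.

How far the bonding has come is a separate question from the distances, and it needs a convention: charges are IAO charges and bond orders are Wiberg bond orders in the IAO basis, at B3LYP-D3(BJ)/def2-SVP. By that measure, C9-C6 has covered 60% of the way to its product bond order at the transition state, while C1-C2 has covered 37% of the way to its product bond order. The remaining bonds of the six-atom ring can be read in the same terms: the calculation finds a C4-C8 bond order of 1.56, alongside a C9-C4 bond order of 1.20 and a C8-C1 bond order of 1.26, while C2-C6 is on its way from a double to a single bond. The averaged measure is that on average the two forming bonds stand at 49% of their change in bond order. Regarding the place of the saddle point on the path, the blind forecast that the transition state would be central holds: the transition state is central.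

The electron flow between the two molecules can also be stated: partner A has given up 0.14 e of charge at the transition state. The frontier orbitals give the matching comparison, in that the gap from the HOMO of partner B to the LUMO of partner A at B3LYP-D3(BJ)/def2-SVP, 6.6 eV, is larger than the gap from the HOMO of partner A to the LUMO of partner B at B3LYP-D3(BJ)/def2-SVP, 5.1 eV.

The energies remain, and their convention is this: barriers are counted from the separated molecules; unless something else is named they are given in electronic energy, in the gas phase, at ωB97M-V/def2-TZVP//B3LYP-D3(BJ)/def2-SVP. A decomposition is available at the level of the geometry, where the 25.3 kcal/mol of electronic energy to distort partner A, the 19.9 kcal/mol of electronic energy to distort partner B and the electronic interaction energy of -21.7 kcal/mol between them add up to the barrier of 23.5 kcal/mol in electronic energy above the separated molecules at B3LYP-D3(BJ)/def2-SVP in the gas phase. A continuum description of the surroundings was tried as well; going from the gas phase to the SMD (solvation model based on density) continuum model of acetonitrile at B3LYP-D3(BJ)/def2-SVP, in electronic energy, moves the barrier, counted from the separated molecules, by 0.4 kcal/mol, which counts as about the same. The height depends on the functional chosen for the single points, which limits what any one value shows: with the saddle point and the minima on both sides kept as optimised at B3LYP-D3(BJ)/def2-SVP, the barrier in electronic energy above the separated molecules in the gas phase comes to 23.5 kcal/mol at B3LYP-D3(BJ)/def2-SVP, 32.6 kcal/mol at B3LYP/6-31G(d), 22.6 kcal/mol at B3LYP-D3(BJ)/6-31G(d), 23.1 kcal/mol at PBE0-D3(BJ)/def2-TZVP and 26.7 kcal/mol at ωB97M-V/def2-TZVP. The thermodynamic side of the step is a reaction energy of -7.3 kcal/mol in electronic energy between the separate, relaxed molecules of the two sides at ωB97M-V/def2-TZVP//B3LYP-D3(BJ)/def2-SVP in the gas phase. The reference value for the height is a barrier in electronic energy above the separated molecules at ωB97M-V/def2-TZVP//B3LYP-D3(BJ)/def2-SVP in the gas phase that comes to 26.7 kcal/mol. Against it, the blind forecast of 19.0 kcal/mol for the barrier in electronic energy above the separated molecules at ωB97M-V/def2-TZVP//B3LYP-D3(BJ)/def2-SVP in the gas phase came out 7.7 kcal/mol too low.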